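`CC(C)(C)[C:3]#[N+:2][N-:6]C.CO[CH:9]=[CH2:4]>>CO[C@@H:9]1[N:6](C)[N:2]=[C:3](C(C)(C)C)[CH2:4]1`

`CC(C)(C)[C:3]#[N+:2][N-:6]C.O=C[CH:9]=[CH2:4]>>CC(C)(C)[C:3]1=[N:2][N:6](C)[C@H:9](C=O)[CH2:4]1`

The pair shown is made of two reactions of a single class: from left to right as drawn, a 1,3-dipolar cycloaddition of a nitrile imine to an alkene each time.

The methoxy member and the formyl member both begin with the same nitrile imine, `CC(C)(C)[C:3]#[N+:2][N-:6]C`, which has a tert-butyl group on C3, a methyl group on N6, a formal plus charge on N2 and a formal minus charge on N6. Beside it on the left-hand side stands an alkene with a methylene end, C4, and a substituted end, C9: `CO[CH:9]=[CH2:4]` in the methoxy member and `O=C[CH:9]=[CH2:4]` in the formyl member. The right-hand side holds one molecule in each case, `CO[C@@H:9]1[N:6](C)[N:2]=[C:3](C(C)(C)C)[CH2:4]1` for the methoxy member and `CC(C)(C)[C:3]1=[N:2][N:6](C)[C@H:9](C=O)[CH2:4]1` for the formyl member, built around a five-membered ring of C3, C4, C9, N6 and N2.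

Two bonds form, C3-C4 and N6-C9. C4-C9 drops to a single bond. C3-N2 is drawn triple on the left and double on the right. No bond is lost outright, and the formal charges on N2 and N6 are gone on the right.

The one group that changes is the group on C9: a methoxy group, attached through its oxygen, in the methoxy member, and a formyl group, attached through its carbon, in the formyl member. That group sits directly on C9, an atom whose bonds change. On the left C9 is an alkene carbon; on the right it is the ring carbon bonded to N6 and C4.

The four numbers rest on the structures optimised at B3LYP-D3(BJ)/def2-SVP, on which the harmonic frequencies are computed at the same level; two reaction energies within 1.0 kcal/mol of each other are too close to call; otherwise the more negative one is named as the lower; what is compared throughout is the reaction energy at B3LYP-D3(BJ)/def2-SVP in the gas phase; a reaction energy is, for both members, the difference between the separate, relaxed molecules of the two sides, left-hand side subtracted from right-hand side; the zero-point-corrected energy of a molecule is its electronic energy together with what its harmonic vibrations hold at absolute zero.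

For the reaction energy in electronic energy the calculation returns -65.7 kcal/mol for the methoxy member and -63.0 kcal/mol for the formyl member; the methoxy member's reaction energy is the lower of the two, by 2.7 kcal/mol.

The methoxy member's reaction energy in the zero-point-corrected energy amounts to -60.9 kcal/mol, the formyl member's to -58.2 kcal/mol: a difference of 2.7 kcal/mol, and the methoxy member lies lower.

The difference, the formyl member's reaction energy less the methoxy member's, is itself a reaction energy: that of a formal exchange, the formyl member's reaction run forwards and the methoxy member's run backwards.

From electronic energy to the zero-point-corrected energy, +4.8 kcal/mol is the shift of the methoxy member's reaction energy and +4.8 kcal/mol that of the formyl member's; the difference is +2.7 kcal/mol both times: unchanged to the tenth.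

For this class the count runs over 149 pairs, which draw on 178 reactions: a pair's difference changes by a median of 0.3 kcal/mol, against 5.7 kcal/mol for a reaction energy alone, both as sizes; in eight pairs out of ten the change is 0.5 kcal/mol or less; a lower member is named in electronic energy in 101 pairs; in the zero-point-corrected energy that member stays lower in 97, gives way in none, and the call is too close in 4; that count includes this pair.

For a pair of the class that was not counted, estimate the difference in the zero-point-corrected energy by the one in electronic energy; eight times out of ten the two lie within 0.5 kcal/mol; the lower member stays the lower in 97 of 101 pairs that can be ranked; one reaction energy alone shifts by 5.7 kcal/mol in the median, at least double the 0.3 kcal/mol of a difference; agreement between the two settings is counted; the accuracy of the harmonic treatment is a separate matter.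

In this pair the difference is the same to the tenth at both settings, within the rule's 0.5 kcal/mol; in electronic energy as in the zero-point-corrected energy, the lower reaction energy belongs to the methoxy member.

How often such an estimate holds was counted on some computed cases of the class; for further cases it may hold less often.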